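At the reactant end of the path, every bond stands as drawn in the starting imine. The reaction as drawn is `C[C:4]([CH3:2])=[CH:9]/[C:5](C)=[N:6]/C(F)(F)F>>C[C:4](=[CH2:2])/[CH:9]=[C:5](/C)[NH:6]C(F)(F)F`. The reacting chain runs C2, C4, C9, C5, N6. C2 is a methyl carbon and carries H2. C4 bears this methyl group and a second one, and a double bond joins it to C9. C9 carries one hydrogen and is joined by a single bond to C5. C5 bears a third methyl group, a double bond joins it to N6, and N6 carries the trifluoromethyl group. The step drawn here, read from left to right, is a [1,5] sigmatropic shift of hydrogen from a methyl group, cis to the imine carbon and facing the lone pair of nitrogen, to the nitrogen of a 1-azadiene, giving a dienamine.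

The drawing names the changes at hydrogen: H2-N6 forms and H2-C2 breaks. H2 thus travels from one end of the chain to the other. The drawing also moves the double bonds along the chain: C2-C4 rises to a double bond, C4-C9 drops to a single bond, C9-C5 rises to a double bond and C5-N6 drops to a single bond. In the product, N6 carries the former H2, the trifluoromethyl group and C5, and C2 has become a methylene end. C9 keeps its hydrogen, C5 keeps its methyl group, and the second methyl group on C4 stays in place. No ring forms or opens in the drawing, so the molecule remains an open chain.

The structures say which bonds change; the energies along the way remain open. Unless something else is named, an energy here is an electronic energy at B3LYP-D3(BJ)/def2-SVP in the gas phase and a barrier is counted from the minimum at the reactant end of the path. The bond orders are of Wiberg's kind, in the IAO basis. Along the path the bonds change in one stage.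

Where does the transition state lie? The transition state lies at 44% of the stretch of the path in which the bonds change. The atom to look at there is H2, with its bonds to C2 and N6. 44% into the stretch of the path in which the bonds change, the electronic energy at B3LYP-D3(BJ)/def2-SVP in the gas phase stands at 24.5 kcal/mol above the minimum at the reactant end of the path; H2-N6 is 1.32 Å long (bond order 0.43), H2-C2 is 1.39 Å long (0.44).

How far have the bond changes come at the transition state? Judged by how far the bond changes have come at the transition state, 52% on average (under 40% early, over 60% late), the transition state is central; the per cent of the stretch says where it lies on the way, which is another measure.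

How high is the transition state? The climb comes out as a 24.5 kcal/mol barrier above the minimum at the reactant end of the path, in electronic energy at B3LYP-D3(BJ)/def2-SVP in the gas phase. The same saddle point carries a 28.6 kcal/mol barrier above the minimum at the reactant end of the path, in electronic energy at ωB97M-V/def2-TZVP//B3LYP-D3(BJ)/def2-SVP in the gas phase.

The bond to look at next is H2-N6, with H2-C2 beside it. 97% into the stretch of the path in which the bonds change, the electronic energy at B3LYP-D3(BJ)/def2-SVP in the gas phase stands at 9.5 kcal/mol above the minimum at the reactant end of the path; H2-N6 is 1.03 Å long (bond order 0.81), H2-C2 is 1.91 Å long (0.06). The path goes on beyond the point at 97% of that stretch: the energy there is still 7.0 kcal/mol above the minimum at the product end of the path. The calculation gives a 2.5 kcal/mol reaction energy between the minima at the two ends of the path, in electronic energy at B3LYP-D3(BJ)/def2-SVP in the gas phase.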